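Student: How high is the barrier for `[N-:3]=[N+:9]=[O:8].COc1cccc(C[C:7]#[CH:5])c1>>COc1cccc(C[c:7]2[o:8][n:9][n:3][cH:5]2)c1`, and how far does that number depend on the level of theory?

Tutor: Start with the ring in which the bonds change. At the saddle point the reacting atoms form a ring of five atoms: N3, N9 and O8 from `[N-:3]=[N+:9]=[O:8]`, C7 and C5 from `COc1cccc(C[C:7]#[CH:5])c1`. Now read the two molecules as drawn. In the first, the three atoms stand in a chain with N9 in the middle. N9 carries the formal positive charge, N3 at one end carries the formal negative charge, and O8 sits at the other end. In the second, C5 and C7 share a triple bond. C5 carries a hydrogen, and C7 carries the methylene group that links it to the benzene ring with its methoxy group.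

Two bonds form: O8-C7 and N3-C5. Each end of the chain thus reaches one carbon of the triple bond. The product holds a five-membered ring, in which C7 bears the methylene group and C5 keeps its hydrogen. The step drawn here, read from left to right, is a 1,3-dipolar cycloaddition of nitrous oxide to an alkyne.

The geometries come from B3LYP-D3(BJ)/def2-SVP: the saddle point and the minima on both sides were optimised there. Two questions stand open. How high does the saddle point lie above the separated molecules? And what do other levels give on those same structures?

The setting, unless another is named: electronic energy, B3LYP-D3(BJ)/def2-SVP, the gas phase, with a barrier measured from the separated molecules. For the saddle point, the calculation gives a barrier of 22.7 kcal/mol at B3LYP-D3(BJ)/def2-SVP in the gas phase, in electronic energy, above the separated molecules. For the step from one side to the other, it finds a -46.8 kcal/mol reaction energy at B3LYP-D3(BJ)/def2-SVP in the gas phase, in electronic energy, between the separate, relaxed molecules of the two sides.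

Now the structures stay as they are, and we take the two further levels one at a time. The next in line yields a barrier of 26.3 kcal/mol at M06-2X/6-31G(d)//B3LYP-D3(BJ)/def2-SVP in the gas phase, in electronic energy, above the separated molecules. For the two sides of the step, the calculation yields a -53.2 kcal/mol reaction energy at M06-2X/6-31G(d)//B3LYP-D3(BJ)/def2-SVP in the gas phase, in electronic energy, between the separate, relaxed molecules of the two sides. Set beside the level of the geometries, from B3LYP-D3(BJ)/def2-SVP to M06-2X/6-31G(d)//B3LYP-D3(BJ)/def2-SVP the barrier, counted from the separated molecules, rises by 3.6 kcal/mol; both barriers are in electronic energy in the gas phase.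

The remaining level yields a barrier of 27.3 kcal/mol at ωB97X-D/def2-SVP//B3LYP-D3(BJ)/def2-SVP in the gas phase, in electronic energy, above the separated molecules. Its figure for the two sides of the step is a -50.2 kcal/mol reaction energy at ωB97X-D/def2-SVP//B3LYP-D3(BJ)/def2-SVP in the gas phase, in electronic energy, between the separate, relaxed molecules of the two sides. Set once more beside the level of the geometries, from B3LYP-D3(BJ)/def2-SVP to ωB97X-D/def2-SVP//B3LYP-D3(BJ)/def2-SVP the barrier, counted from the separated molecules, rises by 4.6 kcal/mol; both barriers are in electronic energy in the gas phase.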